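`F[C:9]1=[CH:7][CH:4]=[CH:8][C@H:5]1[SiH3:2]>>F[C@:9]1([SiH3:2])[CH:7]=[CH:4][CH:8]=[CH:5]1`

`CCC(=O)[C:9]1=[CH:7][CH:4]=[CH:8][C@H:5]1[SiH3:2]>>CCC(=O)[C@:9]1([SiH3:2])[CH:7]=[CH:4][CH:8]=[CH:5]1`

As drawn, from left to right, either reaction is a [1,5]-sigmatropic shift of a silyl group around a cyclopentadiene ring.

The single change is the group on C9: the fluoro member has a fluorine atom there, and the propanoyl member has a propanoyl group, attached through its carbonyl carbon. Everything else in the two drawings is the same. Each reactant has a five-membered carbon ring made of C9, C7, C4, C8 and C5. C9-C7 and C4-C8 are the double bonds as drawn, and C5 is the one saturated ring carbon, carrying a hydrogen and the silyl group through Si2. C5 is bonded directly to C9, so the silyl group only has to reach the neighbouring ring carbon.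

Same bond changes in both members: Si2-C9 forms and Si2-C5 breaks. C5-C8 rises to a double bond, and so does C7-C4. C9-C7 drops to a single bond, and so does C4-C8. Note for later: the changed group sits right on a reacting atom, C9, the one that gains the bond to silicon, and next to C5, the one that loses it. Each product is again a cyclopentadiene, now with C9 as its saturated ring carbon, carrying the silyl group and the changed group side by side. C5 keeps its hydrogen.

The numbers compared are electronic energies in the gas phase; the geometries come from B3LYP-D3(BJ)/def2-SVP for both levels; either member's barrier starts from the reactant at its lowest located minimum; which barrier is the lower is said only for gaps over 1.0 kcal/mol.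

At B3LYP-D3(BJ)/def2-SVP the barrier is 19.8 kcal/mol for the fluoro member and 16.8 kcal/mol for the propanoyl member: the propanoyl member has the lower barrier, by 3.0 kcal/mol.

The barriers at B3LYP-D3(BJ)/def2-TZVP are 19.1 kcal/mol for the fluoro member and 16.1 kcal/mol for the propanoyl member: the two lie 3.0 kcal/mol apart, and the propanoyl member has the lower barrier.

Between B3LYP-D3(BJ)/def2-SVP and B3LYP-D3(BJ)/def2-TZVP the two barriers move by -0.7 kcal/mol (the fluoro member) and -0.7 kcal/mol (the propanoyl member): taken as the propanoyl member's barrier less the fluoro member's, the gap is -3.0 kcal/mol before the change and after, the same to the tenth.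

Taking the counted pairs of the class together, 132 pairs of 107 reactions, the sizes of the moves have these medians: 0.4 kcal/mol for a barrier, 0.3 kcal/mol for a gap; for eight of ten gaps the move is 0.6 kcal/mol or less; 98 of the pairs have a gap that is called at B3LYP-D3(BJ)/def2-SVP: at B3LYP-D3(BJ)/def2-TZVP the order is kept in 93 of these, turned round in none and too close to call in 5; this pair is one of those counted.

Where a further pair of the class comes in, carry the gap over from B3LYP-D3(BJ)/def2-SVP to B3LYP-D3(BJ)/def2-TZVP unchanged and allow 0.6 kcal/mol, which covers eight cases of ten; the barriers themselves move somewhat further: 0.4 kcal/mol in the median against 0.3 kcal/mol, less than twice as far; the 0.6 kcal/mol comes from the spread of the gaps' moves and says nothing of the error of either level.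

With 0.0 kcal/mol, the move of this pair's gap lies within the allowance of 0.6 kcal/mol; the order of the two holds, with the propanoyl member the lower at B3LYP-D3(BJ)/def2-SVP as at B3LYP-D3(BJ)/def2-TZVP.

How often such an estimate holds was counted on some computed cases of the class; for further cases it may hold less often.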